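On the drawing, the reacting atoms run along one short chain, with an aldehyde group at one end and a cyclopropyl group at the other. The step as drawn is `C1C[CH:7]1[CH2:9][CH2:2][CH:5]=[O:4]>>C1C[C:7]1=[CH2:9].[OH:4][CH:5]=[CH2:2]`. In this step, as in every member of its class, a hydrogen-oxygen bond forms, a carbon-carbon bond breaks, a carbon-hydrogen bond breaks, two carbon-carbon single bonds become double bonds and a carbon-oxygen double bond becomes a single bond; the members are steps that start from one molecule, all from two public data sets and recomputed here. Membership goes by the changing bonds and by which of them share an atom, not by what else the molecule bears; the largest member has 10 non-hydrogen atoms.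

The reactant is a single aldehyde. Its carbonyl carbon C5 bears one hydrogen, carries O4 as the carbonyl oxygen and is joined to the methylene carbon C2. C2 is bonded to a second methylene carbon, C9, and C9 to C7. This C7 is a carbon of the cyclopropane ring: it carries the hydrogen H7, and its two ring neighbours are unlabelled methylene carbons. No other substituent stands on any reacting atom. In the step, C7-H7 breaks, C2-C9 breaks and O4-H7 forms, which moves H7 from the ring carbon to the carbonyl oxygen and parts the chain into two molecules. In methylenecyclopropane, C9-C7 rises to a double bond and C7 now bears no hydrogen. In vinyl alcohol, C5-C2 rises to a double bond, O4-C5 drops to a single bond and O4 bears the former H7. At the saddle point, H7, O4, C5, C2, C9 and C7 form a ring of six atoms.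

The geometries come from B3LYP-D3(BJ)/def2-SVP; the barriers, electronic energies in the gas phase, count from the minimum at the reactant end of the path. From M06-2X/def2-TZVP to ωB97M-V/def2-TZVP this step's barrier goes from 68.2 kcal/mol to 70.5 kcal/mol: by +2.3 kcal/mol. The class's own record, 32 steps computed alike: a median move of +2.1 kcal/mol, eight of ten from +1.1 kcal/mol to +2.7 kcal/mol: this step lies inside that span. The barrier at ωB97M-V/def2-TZVP of a next step computed alike is estimated by its barrier at M06-2X/def2-TZVP with the class's median added, give or take 1.0 kcal/mol: in the class itself that held for eight of ten or more of the steps. Taken as it is, this step's barrier at M06-2X/def2-TZVP misses the one at ωB97M-V/def2-TZVP by 2.3 kcal/mol; the sum with the median, 70.3 kcal/mol, is 0.2 kcal/mol off, within the allowance. This step is one of the 32 steps counted.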